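What the forecaster had in this case were the structures, the bonds that change, the level and the medium; it saw no number of the calculation. The reaction in front of it is `CC[CH:5]=[N+:9]=[N-:2].CCC[C:7]#[C:4]C>>CCC[C:7]1=[C:4](C)[N:2]=[N:9][C@H:5]1CC`. The step drawn here, read from left to right, is a 1,3-dipolar cycloaddition of a diazo compound to an alkyne. Partner A is `CC[CH:5]=[N+:9]=[N-:2]`, which bears N2, C5 and N9, and partner B is `C[C:4]#[C:7]CCC`, which bears C4 and C7.

On the left, C5 carries an ethyl group and is joined to N9, which is joined to the terminal N2, while C7 carries a propyl group and C4 a methyl group. Two bonds form, C5-C7 and N2-C4, and they close a ring of five atoms: C5, C7, C4, N2 and N9. C7-C4 is drawn triple on the left and double on the right, and C5-N9 is drawn double on the left and single on the right.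

The forecaster reasoned that C5 should be the nucleophilic end of the dipole and N2 the electrophilic end. From that asymmetry it expected C5-C7 to be the shorter of the two forming bonds at the transition state. The forecaster thought that the plain alkyl groups should raise the barrier and stretch both forming bonds. The forecaster judged the alkyne to be unactivated, and it reasoned that the dipole should be reactive on its own. It expected these points to fix the height of the barrier. The forecaster reasoned that the two new bonds should release a great deal of energy, so the transition state should look like the separated molecules, with both forming bonds still long. It concluded that the transition state should be early.

In the calculation the path has a single stage, and the saddle point carries a single imaginary frequency of 421i cm-1. The optimised structure has C5-C7 measuring 2.27 Å at the transition state. The forecast of 2.22 Å for C5-C7 turned out 0.05 Å too short, which counts as a hit. At the nitrogen end, the saddle point has N2-C4 measuring 2.34 Å. The forecast of 2.40 Å for N2-C4 turned out 0.06 Å too long, which counts as a hit. The finished ring has C5-C7 measuring 1.50 Å at the product end of the path and N2-C4 measuring 1.44 Å.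

How far these contacts have developed is a question of bond orders, and the bond orders are of Wiberg's kind, in the IAO basis and the charges are IAO charges, at B3LYP-D3(BJ)/def2-SVP. The saddle point shows C5-C7 with a bond order of 0.29 at the transition state and N2-C4 with a bond order of 0.24. Among the bonds already present in the partners, the same structure has C5-N9 with a bond order of 1.30, C7-C4 with a bond order of 2.50 and N9-N2 with a bond order of 2.28. Set against the whole path, C5-C7 stands at 29% of its change in bond order, and N2-C4 stands at 22% of its change in bond order. On average the two forming bonds stand at 26% of their change in bond order, and the structure has a synchronicity of 0.87 at the transition state. On where the saddle point stands along the path, the blind forecast that the transition state would be early holds: the saddle point is early.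

Energies come next; unless the sentence names something else, read every energy as electronic energy at PBE0-D3(BJ)/def2-TZVP on geometries from B3LYP-D3(BJ)/def2-SVP in the gas phase and every barrier as measured from the separated molecules. For the frontier orbitals of the two partners, the gap from the HOMO of partner A to the LUMO of partner B at B3LYP-D3(BJ)/def2-SVP, 7.0 eV, is larger than the gap from the HOMO of partner B to the LUMO of partner A at B3LYP-D3(BJ)/def2-SVP, 5.5 eV. Between the partners at the saddle point, partner A has given up 0.08 e of charge at the transition state, and partner B has taken up 0.08 e of charge at the transition state. Over the whole step, the calculation arrives at a reaction energy that comes to -60.8 kcal/mol in electronic energy between the separate, relaxed molecules of the two sides at PBE0-D3(BJ)/def2-TZVP//B3LYP-D3(BJ)/def2-SVP in the gas phase.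

The climb itself can be taken apart into the cost of bending each partner and the attraction between them. The 16.4 kcal/mol of electronic energy to distort partner A, the 11.0 kcal/mol of electronic energy to distort partner B and the electronic interaction energy of -13.4 kcal/mol between them add up to the barrier of 14.0 kcal/mol in electronic energy above the separated molecules at B3LYP-D3(BJ)/def2-SVP in the gas phase. Next comes a barrier of 15.3 kcal/mol in electronic energy above the separated molecules at PBE0-D3(BJ)/def2-TZVP//B3LYP-D3(BJ)/def2-SVP in the gas phase. The blind forecast of 18.0 kcal/mol for the barrier in electronic energy above the separated molecules at PBE0-D3(BJ)/def2-TZVP//B3LYP-D3(BJ)/def2-SVP in the gas phase turned out 2.7 kcal/mol too high.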